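Bonds to make, read off `C[C:9]#[N+:2][CH2-:7].CC/[CH:1]=[CH:5]/C=O>>CC[C@H:1]1[C:9](C)=[N:2][CH2:7][C@@H:5]1C=O`: C9-C1 and C7-C5, with none to break outright. As drawn, from left to right, this step is a 1,3-dipolar cycloaddition of a nitrile ylide to an alkene.

The nitrile ylide is `C[C:9]#[N+:2][CH2-:7]`. Its reacting stretch runs C9, N2, C7. C9 carries a methyl group and is joined to N2 by a triple bond as drawn. N2 holds a formal positive charge. C7 is a methylene end with a formal negative charge, and it is joined to N2 by a single bond as drawn. The two formal charges cancel, so the molecule is neutral overall, and C9 and C7 are the two ends that bond to the alkene.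

The alkene is `CC/[CH:1]=[CH:5]/C=O`. Its double bond is C1-C5, with the ethyl group on C1 and the formyl group on C5, trans to each other as drawn. Each of these two carbons also carries one hydrogen. The formyl group's own carbon-oxygen double bond is drawn the same on both sides of the arrow.

The pairing as drawn puts the methyl-bearing end of the ylide on the ethyl-bearing alkene carbon, and the methylene end on the carbon with the formyl group. C1-C5 drops to a single bond.

The product is `CC[C@H:1]1[C:9](C)=[N:2][CH2:7][C@@H:5]1C=O`. New in it is a five-membered ring of C1, C9, N2, C7 and C5, with a carbon-nitrogen double bond between C9 and N2 in place of the ylide's triple bond. The formal charges are gone, and C1 and C5 are now stereocentres as drawn.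

Electronic energies in the gas phase, barriers from the complex of the two partners; both levels on geometries from B3LYP-D3(BJ)/def2-SVP. The two molecules first bind to a complex that lies 5.7 kcal/mol below them at B3LYP-D3(BJ)/def2-SVP; the saddle point lies above that complex and 1.6 kcal/mol below the separated molecules: hence the barriers here count from the complex. One caution: in a basis of this size each partner borrows the other's basis functions once the two are close, which lowers the complex and the transition state by a few kcal/mol against the separated molecules (basis-set superposition).

At B3LYP-D3(BJ)/def2-SVP this step's barrier is 4.1 kcal/mol, at B3LYP-D3(BJ)/def2-TZVP 4.6 kcal/mol: a move by +0.5 kcal/mol. Of its class 193 steps are computed alike: for them that move has a median of +0.3 kcal/mol, and eight of ten lie between -0.3 kcal/mol and +0.7 kcal/mol: this step lies inside that span. Between B3LYP-D3(BJ)/def2-SVP and B3LYP-D3(BJ)/def2-TZVP the class's median move is small, +0.3 kcal/mol: on a next step of this class computed alike it is the allowance that counts: 0.6 kcal/mol around the barrier at B3LYP-D3(BJ)/def2-SVP with the median added, as in eight of ten or more of these steps. On this step itself 4.1 kcal/mol with the median added gives 4.4 kcal/mol, 0.2 kcal/mol from the 4.6 kcal/mol at B3LYP-D3(BJ)/def2-TZVP: within that allowance; without the median added the miss is 0.5 kcal/mol; this step is itself among the 193 steps counted.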